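In `C/[N+:2]([O-:9])=[CH:7]/c1ccccc1Cl.FC(F)C[C:4]#[CH:8]>>C[N:2]1[O:9][C:4](CC(F)F)=[CH:8][C@@H:7]1c1ccccc1Cl`, the nitrone carbon C7 carries a hydrogen and an ortho-chlorophenyl ring and is double-bonded to N2, which bears a methyl group and the oxygen O9. The alkyne has a hydrogen on its terminal carbon C8, and its internal carbon C4 carries a methylene group that leads to a difluoromethyl end. Two bonds form, C7-C8 and O9-C4. C7-N2 drops to a single bond, and C8-C4 drops to a double bond. The drawn product has a five-membered ring. As drawn, from left to right, this step is a 1,3-dipolar cycloaddition of a nitrone to an alkyne.

The forecaster reasoned that the unconjugated difluoroethyl group would speed the addition only slightly. It reasoned that conjugation with the aryl ring should stabilise the nitrone and raise the barrier somewhat. The forecaster expected the linear alkyne to bend on the way to the transition state, and it judged such an unactivated alkyne a reluctant partner. The forecaster expected a strong release of energy over the whole step because two sigma bonds would replace two pi bonds. It thought the sacrificed alkyne pi bond especially weak.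

Energies are given in electronic energy at ωB97M-V/def2-TZVP//B3LYP-D3(BJ)/def2-SVP in the gas phase and a barrier is counted from the separated molecules, unless something else is named. The calculation gives the step a barrier of 11.4 kcal/mol at ωB97M-V/def2-TZVP//B3LYP-D3(BJ)/def2-SVP in the gas phase, in electronic energy, above the separated molecules. The blind forecast of 19.0 kcal/mol for the barrier in electronic energy above the separated molecules at ωB97M-V/def2-TZVP//B3LYP-D3(BJ)/def2-SVP in the gas phase came out 7.6 kcal/mol too high.

The same saddle point carries other numbers when the kind of energy changes. The first rung of this ladder is a barrier of 12.3 kcal/mol at ωB97M-V/def2-TZVP//B3LYP-D3(BJ)/def2-SVP in the gas phase, in electronic energy with zero-point energy, above the separated molecules. The next rung is a barrier of 11.8 kcal/mol at ωB97M-V/def2-TZVP//B3LYP-D3(BJ)/def2-SVP in the gas phase, in enthalpy, above the separated molecules. The step then shows a barrier of 25.6 kcal/mol at ωB97M-V/def2-TZVP//B3LYP-D3(BJ)/def2-SVP in the gas phase, in free energy (harmonic, 1 atm), above the separated molecules. The treatment of low modes after Grimme gives each vibration an entropy between that of a harmonic oscillator and that of a free rotor, closer to the rotor the softer the vibration, while zero-point energy and enthalpy stay harmonic. This treatment yields a barrier of 26.6 kcal/mol at ωB97M-V/def2-TZVP//B3LYP-D3(BJ)/def2-SVP in the gas phase, in free energy (low modes after Grimme, 1 atm), above the separated molecules. A change of standard state leads to a barrier of 23.7 kcal/mol at ωB97M-V/def2-TZVP//B3LYP-D3(BJ)/def2-SVP in the gas phase, in free energy (harmonic, 1 M), above the separated molecules. The two changes combined lead to a barrier of 24.7 kcal/mol at ωB97M-V/def2-TZVP//B3LYP-D3(BJ)/def2-SVP in the gas phase, in free energy (low modes after Grimme, 1 M), above the separated molecules.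

The geometries can stay fixed while the method of the energy changes. On the geometries optimised at B3LYP-D3(BJ)/def2-SVP, the saddle point's and those of the minima on both sides, the barrier in electronic energy above the separated molecules in the gas phase comes to 6.5 kcal/mol at B3LYP-D3(BJ)/def2-SVP, 15.3 kcal/mol at B3LYP/6-31G(d), 12.7 kcal/mol at ωB97X-D/6-311+G(d,p) and 11.4 kcal/mol at ωB97M-V/def2-TZVP. With B3LYP-D3(BJ)/def2-SVP as the reference, B3LYP/6-31G(d)//B3LYP-D3(BJ)/def2-SVP gives a barrier, counted from the separated molecules, that is 8.8 kcal/mol higher, in electronic energy in the gas phase. With B3LYP-D3(BJ)/def2-SVP as the reference, ωB97X-D/6-311+G(d,p)//B3LYP-D3(BJ)/def2-SVP gives a barrier, counted from the separated molecules, that is 6.2 kcal/mol higher, in electronic energy in the gas phase.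

The path ends in the ring product. The step has a reaction energy of -35.6 kcal/mol at B3LYP-D3(BJ)/def2-SVP in the gas phase, in electronic energy, between the minima at the two ends of the path. It also has a reaction energy of -42.9 kcal/mol at ωB97M-V/def2-TZVP//B3LYP-D3(BJ)/def2-SVP in the gas phase, in electronic energy, between the minima at the two ends of the path. The calculation adds a reaction energy of -50.8 kcal/mol at ωB97M-V/def2-TZVP//B3LYP-D3(BJ)/def2-SVP in the gas phase, in electronic energy, between the separate, relaxed molecules of the two sides. The blind forecast of -46.0 kcal/mol for the reaction energy in electronic energy between the separate, relaxed molecules of the two sides at ωB97M-V/def2-TZVP//B3LYP-D3(BJ)/def2-SVP in the gas phase came out 4.8 kcal/mol too high.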